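I start with what is drawn. The first molecule is `[CH2:3]=[N+:6]=[N-:2]`. C3 carries two hydrogens and no other group. N6 stands in the middle with a formal plus charge. N2 sits at the end with a formal minus charge. The second molecule is `c1coc(C[C:9]#[CH:5])n1`. Its triple bond runs between C9 and C5. C5 carries one hydrogen and nothing else. C9 carries a methylene group, and that methylene joins it to an oxazole ring. So the ring stands one saturated carbon away from the triple bond. I note that and move on.

Each molecule offers two reacting ends, so I see two ways to join them. I write one down: `[CH2:3]=[N+:6]=[N-:2].c1coc(C[C:9]#[CH:5])n1>>c1coc(C[C:9]2=[CH:5][CH2:3][N:6]=[N:2]2)n1`. Here C3-C5 forms and N2-C9 forms, and the product is `C1=C(Cc2ncco2)N=NC1`. This is the substituted carbon at nitrogen path. Now the other: `[CH2:3]=[N+:6]=[N-:2].c1coc(C[C:9]#[CH:5])n1>>c1coc(C[C:9]2=[CH:5][N:2]=[N:6][CH2:3]2)n1`. Here C3-C9 forms and N2-C5 forms, and the product is `[CH:5]1=[C:9](Cc2ncco2)[CH2:3][N:6]=[N:2]1`. This is the substituted carbon at carbon path. Two bonds form on each path. In both products C3-N6 drops to a single bond, and the old triple bond between C5 and C9 is a double bond. Both products hold a new five-membered ring. The arm's carbon C9 ends up bonded to N2 in one ring and to C3 in the other.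

What should one expect from the structures alone? The forecaster reasoned that the oxazole could not conjugate with the triple bond, so the arm would act as a simple alkyl group. The forecaster argued that this group would push the larger coefficient of the alkyne's empty orbital onto C5. It reasoned that C3 would be the nucleophilic end and should bond there. The forecaster thought that the bond at C3 would be the more developed one in the transition state. It argued that C9 should bond to N2, where the new bond would form later. The forecaster expected that the substituted carbon at nitrogen path would have the lower barrier.

What follows is electronic energy at ωB97M-V/def2-TZVP on geometries from B3LYP-D3(BJ)/def2-SVP in the gas phase, with each barrier counted from the separated molecules, wherever nothing else is named. On the two barriers: the blind forecast that the substituted carbon at nitrogen path would have the lower barrier does not hold: the barrier in electronic energy above the separated molecules at ωB97M-V/def2-TZVP//B3LYP-D3(BJ)/def2-SVP in the gas phase on the substituted carbon at nitrogen path, 15.8 kcal/mol, and that on the substituted carbon at carbon path, 16.0 kcal/mol, are about the same.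

Next I go to the saddle points. At each transition state the reacting atoms form a ring of five atoms. Bond orders are Wiberg bond orders in the IAO basis, at B3LYP-D3(BJ)/def2-SVP. How far have the new bonds come at each saddle point? I take the substituted carbon at nitrogen path. C3-C5 stands at 30% of its change in bond order at the transition state of the substituted carbon at nitrogen path, and N2-C9 stands at 21% of its change in bond order. Now the substituted carbon at carbon path. C3-C9 stands at 31% of its change in bond order at the transition state of the substituted carbon at carbon path, and N2-C5 stands at 23% of its change in bond order.

I set the two side by side. The transition state is early in both paths. The two paths are about the same in the mean share of their change in bond order that the two forming bonds have made and the synchronicity, all at the transition state.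

Now the gap between the two barriers. The barrier in electronic energy above the separated molecules at ωB97M-V/def2-TZVP//B3LYP-D3(BJ)/def2-SVP in the gas phase of the substituted carbon at carbon path and that of the substituted carbon at nitrogen path lie 0.2 kcal/mol apart, which counts as about the same. I write that down plainly: the substituted carbon at nitrogen path and the substituted carbon at carbon path lie too close to name a winner. One more pair of barriers remains: the barrier in electronic energy above the separated molecules at B3LYP-D3(BJ)/def2-SVP in the gas phase on the substituted carbon at nitrogen path, 12.5 kcal/mol, and that on the substituted carbon at carbon path, 11.9 kcal/mol, are about the same.

Last come the products. The reaction energy in electronic energy between the separate, relaxed molecules of the two sides at ωB97M-V/def2-TZVP//B3LYP-D3(BJ)/def2-SVP in the gas phase on the substituted carbon at nitrogen path, -59.6 kcal/mol, is lower than that on the substituted carbon at carbon path, -57.9 kcal/mol.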